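`Cl[C:8]([O:1][CH2:6][CH:2]=[CH2:9])=[CH2:5]`

Six atoms carry every change in this step: O1, C6, C2, C9, C5 and C8. In the reactant `Cl[C:8]([O:1][CH2:6][CH:2]=[CH2:9])=[CH2:5]` they stand as an open chain, running from the terminal methylene C9 through C2 and C6 to O1, and on through C8 to the second terminal methylene, C5. C8 also bears the chlorine, which keeps its place throughout. To reach the product `Cl[C:8](=[O:1])[CH2:5][CH2:9][CH:2]=[CH2:6]`, C5-C9 forms and O1-C6 breaks. Around these two events the remaining four bonds trade places: C8-O1 rises to a double bond, C6-C2 rises to a double bond, C5-C8 drops to a single bond and C2-C9 drops to a single bond. At the saddle point the six reacting atoms close into a ring, and the shape found for that ring is a boat.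

The saddle point and the minima on both sides were optimised at B3LYP-D3(BJ)/def2-SVP in the gas phase; all other levels considered below are single points on those structures. Two questions remain open. How high is the barrier of this step at the level of the geometries? And how much does that number move when the level is changed?

A convention is needed before any energy is quoted: unless something else is named, an energy here is an electronic energy at B3LYP-D3(BJ)/def2-SVP in the gas phase, and a barrier is counted from the reactant at its lowest located minimum. For the step as optimised, the calculation gives a barrier of 20.7 kcal/mol in electronic energy above the reactant at its lowest located minimum at B3LYP-D3(BJ)/def2-SVP in the gas phase.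

The shifts come next, one level after another. Set against B3LYP-D3(BJ)/def2-SVP, M06-2X/def2-SVP//B3LYP-D3(BJ)/def2-SVP raises the barrier, counted from the reactant at its lowest located minimum, by 8.7 kcal/mol, both in electronic energy in the gas phase. For the following level the calculation finds that, set against B3LYP-D3(BJ)/def2-SVP, ωB97X-D/def2-SVP//B3LYP-D3(BJ)/def2-SVP raises the barrier, counted from the reactant at its lowest located minimum, by 6.7 kcal/mol, both in electronic energy in the gas phase. Set against B3LYP-D3(BJ)/def2-SVP, ωB97M-V/def2-SVP//B3LYP-D3(BJ)/def2-SVP raises the barrier, counted from the reactant at its lowest located minimum, by 8.1 kcal/mol, both in electronic energy in the gas phase. Keeping that name and changing the basis set, set against B3LYP-D3(BJ)/def2-SVP, ωB97M-V/def2-TZVP//B3LYP-D3(BJ)/def2-SVP raises the barrier, counted from the reactant at its lowest located minimum, by 5.4 kcal/mol, both in electronic energy in the gas phase.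

What these four shifts establish is limited to this one saddle point and these levels; which of the values stands nearest the truth is left undecided here.

The barriers themselves can then be set out for the same levels. According to the calculations, keeping the structures of the saddle point and of the minima on both sides as B3LYP-D3(BJ)/def2-SVP gave them, the barrier in electronic energy above the reactant at its lowest located minimum in the gas phase is 20.7 kcal/mol at B3LYP-D3(BJ)/def2-SVP, 29.4 kcal/mol at M06-2X/def2-SVP, 28.8 kcal/mol at ωB97M-V/def2-SVP, 26.1 kcal/mol at ωB97M-V/def2-TZVP and 27.4 kcal/mol at ωB97X-D/def2-SVP.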